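`CC(=O)[C:3]#[N+:7][O-:2].CO/[CH:9]=[CH:4]\C`

The ring of five atoms in which the bonds change at the saddle point holds C3, N7, O2, C9 and C4, and the reaction that assembles it is drawn as `CC(=O)[C:3]#[N+:7][O-:2].CO/[CH:9]=[CH:4]\C>>CO[C@H:9]1[O:2][N:7]=[C:3](C(C)=O)[C@H:4]1C`. One molecule is `CC(=O)[C:3]#[N+:7][O-:2]`, a nitrile oxide: C3 carries an acetyl group and is joined by a triple bond to N7, which bears the formal positive charge, and N7 is joined to O2, which bears the formal negative charge. The other molecule is `C/[CH:4]=[CH:9]\OC`, an enol ether with a double bond between C9 and C4. C9 carries a methoxy group and C4 a methyl group, and these two groups stand cis across the double bond as drawn. Three of the ring atoms come from the nitrile oxide and two from the enol ether. The ends of the three-atom unit, C3 and O2, take up new bonds, and the ends of the double bond, C4 and C9, receive them. The labels fix the orientation: C3 bonds to C4, the carbon with the methyl group, and O2 bonds to C9, the carbon with the methoxy group. C3-C4 forms and O2-C9 forms in the same step, so the two molecules become one ring. C4-C9 drops to a single bond. C3-N7, drawn triple in the nitrile oxide, is drawn double in the product `CO[C@H:9]1[O:2][N:7]=[C:3](C(C)=O)[C@H:4]1C`. N7-O2 is drawn single on both sides, and the product as drawn carries formal charges on neither N7 nor O2. In the product C9 bears the methoxy group, a hydrogen, O2 and C4, while C4 bears the methyl group, a hydrogen, C9 and C3, so both are stereocentres. The acetyl group stays on C3, and its carbonyl group is drawn the same on both sides.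

Each number in a solvent rests on single points at the gas-phase geometries, in electronic energy at B3LYP-D3(BJ)/def2-SVP, and is set against the gas phase; the barrier is counted from the complex of the two partners; up to 0.5 kcal/mol counts as about the same. The calculation finds a barrier of 7.4 kcal/mol in the gas phase for this step. In the conductor-like model acetonitrile raises the barrier by 0.9 kcal/mol and toluene raises it by 0.4 kcal/mol: the second counts as about the same as in the gas phase. In SMD acetonitrile raises the barrier by 1.3 kcal/mol and toluene raises it by 0.9 kcal/mol. The conductor-like model and SMD lie within 0.5 kcal/mol of each other in the barrier, for each solvent. The acetyl group on C3 and the methoxy group on C9 stand outside the ring of reacting atoms at the saddle point. By charge is meant the IAO charge. The labelled atoms are C3, N7 and O2 of the nitrile oxide and C4 and C9 of the enol ether as drawn; at them C3-C4 and O2-C9 form, and C3-N7 and C4-C9 change in bond order, while N7-O2 changes only in its computed order. At the transition state the labelled atoms bear 0.12 e less charge, signs aside, than at the reactant end of the path. In every 100 steps computed alike whose labelled atoms bear over 0.10 e less charge, signs aside, at the transition state, acetonitrile in the conductor-like model lowers the barrier in 31, raises it in 34 and leaves it about the same in 35: this step belongs to the 34 with the higher barrier; in SMD acetonitrile raises this step's barrier.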